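In the reactant `C=[C:6]1[O:5][C:3](=O)[C@@:9]1(C)C(F)(F)F`, a methylene end sits on C6, a methyl group and a trifluoromethyl group sit on C9, and C3 carries a carbonyl oxygen. The ring of this molecule holds four atoms. The product side holds two molecules, the allene `C=[C:6]=[C:9](C)C(F)(F)F` and carbon dioxide `O=[C:3]=[O:5]`.

The step drawn here, read from left to right, is a loss of carbon dioxide from a 4-alkylidene beta-lactone to an allene.

Which bonds are gone on the product side? Two ring bonds break: C9-C3 and O5-C6. The reactant's single molecule has no remaining link between the atom pair C3 and O5 and the atom pair C6 and C9.

Which atoms end up in which molecule? C3, O5 and the carbonyl oxygen make up the carbon dioxide. C6, C9 and the methylene carbon make up the three-carbon chain of the allene.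

Which bonds are new? No bond forms between two atoms that were unconnected in the reactant. C9-C6 rises to a double bond, and C6 then stands between two double bonds, one to the methylene carbon and one to C9. C3-O5 rises to a double bond, and C3 then has two double bonds to oxygen.

What does the drawing mark at C9? The reactant carries a stereo mark at this carbon, and the allene carries none.

The class is one in which one molecule becomes two; energies, geometries and harmonic frequencies alike come from B3LYP-D3(BJ)/def2-SVP, gas phase; the two reaction energies told here are taken between the separate, relaxed molecules of the two sides, as the product side's energy less the reactant side's. This step's reaction energy is -0.5 kcal/mol in electronic energy and -3.5 kcal/mol with zero-point energy: a correction of -3.0 kcal/mol. Zero-point energy is what vibrations hold even at absolute zero; one molecule ends as two, so some vibrations have turned into free motion, and the product side holds less zero-point energy. Whatever the class, over 8,144 computed steps in which one molecule becomes two, the largest with 24 non-hydrogen atoms, the median correction is -3.8 kcal/mol, four in five from -5.0 kcal/mol to -2.4 kcal/mol; a step of an unknown class can go by this: take 3.8 kcal/mol off its electronic reaction energy, give or take 1.4 kcal/mol. Counting this class alone, 60 steps give a median correction of -3.1 kcal/mol, four in five between -3.3 kcal/mol and -2.9 kcal/mol; the step told here stands inside that range. Knowing the class sharpens the estimate: take 3.1 kcal/mol off the electronic reaction energy of a further step to reach the one with zero-point energy, margin 0.2 kcal/mol, as far as that range reaches from the median; a margin here is on the correction alone, not on the reaction energy's own accuracy. Here the rule by the count of molecules yields -4.3 kcal/mol and the calculation -3.5 kcal/mol: a gap of 0.8 kcal/mol, inside that rule's margin of 1.4 kcal/mol. With the class known, -0.5 kcal/mol less 3.1 kcal/mol comes to -3.6 kcal/mol, which leaves 0.1 kcal/mol to the computed -3.5 kcal/mol, inside the class's margin of 0.2 kcal/mol; the nearer estimate is the class's.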